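Student: When these two carbon-nitrogen double bonds join into a four-membered ring, where along the path does the transition state lie, and how high is it?

Start with what the drawings show. In `N[C:1](N)=[NH:6]` the carbon C1 carries two amino groups and is doubly bonded to N6, which bears one hydrogen. In `C[C:2](C)=[NH:4]` the carbon C2 carries two methyl groups and is doubly bonded to N4, which also bears one hydrogen. The product `C[C:2]1(C)[NH:6][C:1](N)(N)[NH:4]1` is a ring of four atoms in which carbons and nitrogens alternate. To get there, C2-N6 forms and N4-C1 forms. C2-N4 drops to a single bond, and C1-N6 drops to a single bond. The reacting atoms at the transition state make up a ring of four atoms.

What would one expect from the structures alone? The forecaster reasoned that the two amino groups on C1 push electron density onto N6 and make it a good nucleophile. It reasoned that the same amino groups leave C1 a poor electrophile. To the forecaster, C2 with its two methyl groups was the more electrophilic carbon, and N4 would be the weaker nucleophile. The forecaster therefore expected N6 to attack C2, and it expected N4 to close onto C1 only afterwards. The forecaster pictured a single transition state on a path that would run in two stages. With one bond made and the other still long, the saddle point should lie midway along the coordinate. The forecaster expected a costly climb, since two pi bonds would be given up for a small ring and C1 should give little help.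

Now the path itself, and two conventions for it. For the energies, barriers are counted from the complex of the two partners; unless something else is named they are given in electronic energy, in the gas phase, at B3LYP-D3(BJ)/def2-SVP. For the bonds, charges are IAO charges and bond orders are Wiberg bond orders in the IAO basis.

Look at the top of the climb and at the two new contacts there: at 49% of the stretch of the path in which the bonds change the electronic energy at B3LYP-D3(BJ)/def2-SVP in the gas phase is 49.6 kcal/mol above the complex of the two partners, with C2-N6 at 1.69 Å (bond order 0.64), N4-C1 at 2.29 Å (0.17). For the step the calculation gives a barrier of 49.6 kcal/mol in electronic energy above the complex of the two partners at B3LYP-D3(BJ)/def2-SVP in the gas phase. Beside it stands a barrier of 48.4 kcal/mol in electronic energy above the complex of the two partners at ωB97M-V/def2-TZVP//B3LYP-D3(BJ)/def2-SVP in the gas phase. On the height, the blind forecast of 36.0 kcal/mol for the barrier in electronic energy above the complex of the two partners at B3LYP-D3(BJ)/def2-SVP in the gas phase came out 13.6 kcal/mol too low.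

Where does this point sit within the bond changes? On that question, the blind forecast that the transition state would be central holds: judged by how far the bond changes have come, the transition state is central.

Next look at the product side, where the ring closure at C1 is the thing to watch: at 76% of the stretch of the path in which the bonds change the electronic energy at B3LYP-D3(BJ)/def2-SVP in the gas phase is 34.4 kcal/mol above the complex of the two partners, with C2-N6 at 1.50 Å (bond order 0.93), N4-C1 at 1.96 Å (0.63).

Do the bonds change in separate phases? On the shape of the path, the blind forecast that the path would run in two stages does not hold: along the path the bonds change in one stage. On the sequence, the forecast that C2-N6 would change before N4-C1 along the path has the numbers leaning its way: they put C2-N6 ahead, though not by enough on every measure for a firm call.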